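On seeing `Oc1ccc([C@@H]2SC[C@@H](C[OH:9])S2)c(O)c1.CN(C)c1cc[n+:4]([C:2](C)=O)cc1.CC(=O)[O-:6]>>C[C:2](=O)[O:9]C[C@@H]1CS[C@@H](c2ccc(O)cc2O)S1.CC(=O)[OH:6].CN(C)c1cc[n:4]cc1`, the forecaster pictured one transition state with tetrahedral character at C2. The drawing shows an acyl transfer from an acyl pyridinium ion to an alcohol, with a carboxylate taking the proton.

I read the drawing for myself. The substrate carries a hydroxyl group, with H9 on O9. In the acetyl dimethylaminopyridinium, the acetyl carbon C2 is bonded to the ring nitrogen N4, and N4 bears the plus charge. The acetate bears its minus charge on O6. O9-C2 forms. H9-O6 forms. C2-N4 breaks. O9-H9 breaks. In the products, O9 carries the acetyl group, the former H9 sits on O6, and all three molecules are neutral. That is my reading, and I move on.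

Three questions now: the barrier, C2-N4 and O9-H9. The forecaster had the structures, the changing bonds, the method and the questions, and no number. In the gas phase, the forecaster pictured the reactants as a tight ion pair. That pairing should stabilise the reactants. The acetate should also polarise the hydroxyl group and make O9 a much better nucleophile. The forecaster reasoned that the charges should collapse toward neutral species and that this should favour the step. It concluded that the barrier should be mainly the cost of pyramidalising C2 and reorganising the ion pair.

The forecaster expected C2-N4 to be clearly stretched at the saddle point. It reasoned that the pyridine should be a good leaving group and that the tetrahedral species should be weakly bound. The gas-phase acetate should be a strong base, and the hydroxyl group should become more acidic as O9 bonds to C2. The forecaster expected O9-H9 to be substantially lengthened. It pictured the proton near a shared position, somewhat closer to O9.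

Now I turn to the calculation. The energies and geometries rest on a neural network potential named OrbMol v2. The potential imitates ωB97M-V with def2-TZVPD. A small network trained on similar steps at the potential's target DFT level corrected the electronic energies. Barriers count from the minimum on the reactant side, in gas-phase electronic energy; in that minimum the molecules form a single complex.

I take the height of the step. The calculation gives a barrier of 5.2 kcal/mol. The blind guess of 9.0 kcal/mol for the barrier lies 3.8 kcal/mol over the calculated value. I also note a reaction energy that comes to -18.3 kcal/mol between the two end minima, where the products remain together as one complex. The start is one located arrangement of the partners, in one conformer, which need not be the lowest.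

On to the geometry. Bond orders are Wiberg's, by GFN2-xTB.

I begin with the bonds that form. The saddle point has O9-C2 at 1.99 Å at the saddle and H9-O6 measuring 1.27 Å at the transition state. I pair those with O9-C2 with a bond order of 0.29 and H9-O6 with a bond order of 0.36. Then I look across to O9-C2 measuring 1.36 Å at the path's product end and H9-O6 measuring 0.98 Å at the product end of the path.

C2-N4 is my next bond. I write down C2-N4 with a bond order of 0.83 at the transition state. The geometry gives C2-N4 of length 1.47 Å at the path's reactant end and C2-N4 measuring 1.53 Å in the transition structure. The guess of 1.85 Å for C2-N4 is 0.32 Å longer than the calculated value.

O9-H9 remains. I write down O9-H9 with a bond order of 0.47. The geometry gives an O9-H9 length of 0.99 Å at the path's start and O9-H9 measuring 1.15 Å at the transition state. The guess of 1.20 Å for O9-H9 is 0.05 Å longer than the calculated value. The electronic energies hold no zero-point energy, while a hydrogen moves in this step. The path ends with the pyridine off the carbon, and a shallow adduct in between cannot be ruled out at the reference level.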